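Start at the benzene end of `o1[c:3]([C:2](=[O:4])[N:5]([c:6]2ccc3c(n2)cc([nH]3)-c2c3c([nH]n2)cccc3)[CH3:1])ccc1`, case A. You step from that benzene ring into the pyrazole fused to it, then from a pyrazole carbon to a pyrrole carbon, and the pyrrole is fused to a pyridine. On that pyridine, C6 is bonded to the ring nitrogen and carries N5. N5 holds methyl carbon C1 and carbonyl carbon C2, and C2 holds O4 and, through C3, a furan. Your axis is C2-N5. The source of both geometries and energies is OrbMol v2 (a neural network potential). Now walk along `n1cc(nc[c:9]1[C:10](=[O:12])[N:11]([c:7]1ccc(OC)nc1)[CH3:8])-c1c(C)cc(cc1)F`, case B, from its methoxy end. The methoxy group sits on a pyridine, and C7 of that ring carries N11. N11 holds methyl carbon C8 and carbonyl carbon C10, and C10 holds O12 and, through C9, a pyrazine, which bears a phenyl ring with a methyl group and a fluorine. Your axis here is C10-N11. What do the two drawings share? In each the step is a turn around the bond from carbon to nitrogen in an N-aryl amide. Each nitrogen holds a methyl group and a pyridine carbon, and each carbonyl carbon holds an oxygen and a ring. The differences lie in the neighbours: the carbonyl carbon carries a five-membered furan in case A and a six-membered pyrazine in case B, and the pyridine nitrogen is bonded to C6 in case A, whereas a ring carbon stands between it and C7 in case B.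

What swaps over in case A? In the starting form C1 of case A stands on the side of O4, and in the final form C6 does. C2-N5 of case A reads 1.45 Å at the top of the barrier, against 1.38 Å in the starting form and 1.37 Å in the final form. The group joined through C2-C3 of case A turns as well, and a turn about N5-C6 of case A comes with the motion. And in case B? The side of O12 of case B is held by C8 in the starting form and by C7 in the final form. C10-N11 of case B moves from 1.36 Å through 1.43 Å at the top of the barrier to 1.36 Å. C7-N11 of case B turns as well on the way, and the group joined through C10-C9 of case B turns as well.

The measure is gas-phase electronic energy, from the starting minimum. You read a barrier of 9.3 kcal/mol for case A and a barrier of 14.8 kcal/mol for case B. One starting conformer of each molecule was followed. Counted from the start, the final form of case A is 1.3 kcal/mol higher, and the step of case B ends 2.5 kcal/mol above its start. Case A passes over a barrier 5.5 kcal/mol lower than that of case B. Look back at the drawings: a furan stands on C2, a pyrazine stands on C10, and the pyridines carry different groups. These are different molecules, so a gap in barrier need not come from the axis alone. Each number you have read belongs to the path you just walked, from the starting form over the top of the barrier to the final form. One way over the top was located per molecule, and more may exist. All those energies came from the same calculation. OrbMol v2 mimics ωB97M-V in def2-TZVPD.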